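Look at which groups sit on and next to the reacting atoms in `N#CC[C:6]1=[CH:4][C@H:2]2CC[C@@H:8]1[C:5]2=[O:7]>>N#CC[C:6]1=[CH:8]CC[CH:2]=[CH:4]1.[C-:5]#[O+:7]`. What does C5 carry? It is a carbonyl carbon, doubly bonded to O7 and singly bonded to two ring carbons, C2 and C8. Those two each bear one hydrogen, and they are the bridgeheads of a bicyclic skeleton. How many bridges link them? Three: C5 alone, a chain of two methylene groups, and the pair C4 and C6, joined by a double bond, with C4 bonded to C2 and C6 bonded to C8. Now for the substituent. C4 bears a hydrogen, and C6 bears the cyanomethyl group, in which one methylene carbon separates the cyano group from the ring. So you see that C8 has the substituted alkene carbon as its neighbour, and C2 has the unsubstituted one.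

What stands on the right of the arrow? You find two species, `N#CC[C:6]1=[CH:8]CC[CH:2]=[CH:4]1` and `[C-:5]#[O+:7]`, and the second is carbon monoxide. Count the bonds at C5: two bonds break, C2-C5 and C8-C5, and C5 departs with O7. C5-O7 rises to a triple bond. What becomes of the skeleton once the one-carbon bridge is gone? The six remaining ring carbons form a single six-membered ring. C2-C4 rises to a double bond, C6-C8 rises to a double bond, and C4-C6 drops to a single bond. The two methylene groups of the chain stay as they are, and the cyanomethyl group stays on C6. How high is the barrier to this change?

Each number in a solvent rests on single points at the gas-phase geometries, in electronic energy at B3LYP-D3(BJ)/def2-SVP, and is set against the gas phase; the barrier is counted from the minimum at the reactant end of the path; up to 0.5 kcal/mol counts as about the same. The calculation finds a barrier of 34.2 kcal/mol in the gas phase for the loss of carbon monoxide. The conductor-like model raises the barrier by 1.7 kcal/mol in acetonitrile and raises it by 0.9 kcal/mol in toluene. SMD raises the barrier by 2.7 kcal/mol in acetonitrile and raises it by 2.0 kcal/mol in toluene. For toluene SMD leaves the barrier 1.1 kcal/mol above the conductor-like model's, the larger of the two gaps between the models. Charges are IAO charges. The labelled atoms are, as drawn, the bridgeheads C2 and C8, the alkene carbons C4 and C6, and the carbonyl pair C5 and O7; at them C2-C5 and C8-C5 break, C2-C4 and C6-C8 rise to double bonds, C4-C6 drops to a single bond and C5-O7 rises to a triple bond. At the transition state the labelled atoms bear 0.41 e less charge, signs aside, than at the reactant end of the path. In every 100 steps computed alike whose labelled atoms bear over 0.10 e less charge, signs aside, at the transition state, acetonitrile in the conductor-like model lowers the barrier in 31, raises it in 34 and leaves it about the same in 35: this step belongs to the 34 with the higher barrier; in SMD acetonitrile raises this step's barrier.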